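`O=C(C[C@@:2]1([Cl:1])[N:7]=[N:3]1)C(F)(F)F`

The reacting carbon, C2, carries a chlorine atom, Cl1, and is bonded to both nitrogens, N7 and N3; its fourth bond is to a methylene carbon, and that methylene sits next to a ketone carbonyl bearing a trifluoromethyl group: `O=C(C[C@@:2]1([Cl:1])[N:7]=[N:3]1)C(F)(F)F>>O=C(C[C:2][Cl:1])C(F)(F)F.[N:7]#[N:3]`. The step drawn here, read from left to right, is a loss of dinitrogen from a diazirine to a carbene. On the left stands one molecule, a trifluoromethyl ketone whose methylene carbon is attached to a three-membered ring of one carbon and two nitrogens. Within that ring, N7 and N3 share a double bond, and each of them has one single bond to C2 and no other group on it. On the right stand two molecules. One is dinitrogen, `[N:7]#[N:3]`, in which N7 and N3 are joined by a triple bond and bonded to nothing else. The other is the carbene `O=C(C[C:2][Cl:1])C(F)(F)F`, where C2 has two neighbours and bears no hydrogen. The bonds that are gone are C2-N7 and C2-N3, and the ring is gone with them. No bond forms between atoms that were apart on the left: what is new in the drawing is the third bond between N7 and N3. The class is one in which one molecule becomes two; a reaction energy here is the product side's energy less the reactant side's, taken between the separate, relaxed molecules of the two sides; energies, geometries and harmonic frequencies alike come from B3LYP-D3(BJ)/def2-SVP, gas phase; each species counts as an ideal gas at 1 atm, 298.15 K. This step has an electronic reaction energy of 14.7 kcal/mol; in free energy it stands at 0.7 kcal/mol: a correction of -14.0 kcal/mol. One molecule ends as two, so vibration has turned into free motion: the entropy term alone comes to -11.3 kcal/mol; the remaining -2.7 kcal/mol of the correction comes from zero-point energy and thermal enthalpy. Across all classes, over 8,144 computed steps in which one molecule becomes two (none larger than 24 non-hydrogen atoms), the median correction is -15.1 kcal/mol, four in five from -17.1 kcal/mol to -13.3 kcal/mol; a step of an unknown class can go by this: take 15.1 kcal/mol off its electronic reaction energy, give or take 2.0 kcal/mol. The margin is too narrow for some kinds of splitting, though, which take off about 18 kcal/mol. For the 107 steps counted in this class alone the correction has a median of -14.3 kcal/mol and spans -14.8 kcal/mol to -12.9 kcal/mol in four cases of five; this step's own correction lies inside that range. Knowing the class sharpens the estimate: take 14.3 kcal/mol off the electronic reaction energy of a further step to reach the one in free energy, margin 1.4 kcal/mol (how far that range reaches from its median); it is the correction's spread that the margin measures: how accurate the reaction energy is at this level is another matter. Worked on this step, the rule by the count of molecules gives -0.4 kcal/mol; computed: 0.7 kcal/mol; 1.1 kcal/mol apart, inside the count's margin of 2.0 kcal/mol. The class's rule on this step: 14.7 kcal/mol less 14.3 kcal/mol gives 0.4 kcal/mol, 0.3 kcal/mol from the computed 0.7 kcal/mol, inside the class's margin of 1.4 kcal/mol; the nearer estimate is the class's. With the geometries unchanged, a better level, ωB97M-V/def2-TZVP, gives this step an electronic reaction energy of +8.8 kcal/mol. In free energy that makes -5.2 kcal/mol, which is downhill, not uphill.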